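The forecaster had the two drawings, the list of bonds that change, and the name of the method. It had no geometry, no energy and no bond length from the calculation. The starting material is `C[N:8]1C[CH:4]=[N:7]N[C:1]1=O`, a six-membered ring in which the methyl-bearing nitrogen N8 is attached to the carbonyl carbon C1, and in which C4 and N7 share a double bond. The product is `C[N:8]1C[CH:4]1[N:7]1N[C:1]1=O`, two three-membered rings joined through C4-N7. To get from one to the other, N8-C1 breaks, N8-C4 forms to close the small ring around N8, and C1-N7 forms to close the small ring that holds the carbonyl group. C4-N7 drops to a single bond. The four reacting atoms make up a four-membered ring at the transition state.

The forecaster reasoned that nothing on the ring helps this change. It argued that the double bond at C4 would have to be given up. It also argued that the link of N8 to the carbonyl group would have to be undone before C1 could bond to N7. The product, with its two small rings, was expected to lie high above the starting ring. From that the forecaster inferred that the transition state should come late and should look like the product. The forecaster pictured the lone pair on N8 turning away from the carbonyl group to reach C4 while C1 swings toward N7, and it thought that such a motion would align the orbitals poorly. On these grounds the barrier was expected to be very high. For a late transition state, the forecaster held that N8-C1 should already be stretched a long way, and that N8-C4 should be approaching an ordinary single bond while still being longer than one.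

Now to the geometry that the calculation gives. The starting ring has N8-C1 at 1.37 Å at the reactant end of the path. The saddle point shows lengths of 1.52 Å for N8-C4 and 1.86 Å for C1-N7 and 1.57 Å for N8-C1 at the transition state. In the product the two new bonds settle with N8-C4 at 1.44 Å at the product end of the path and C1-N7 at 1.38 Å.

How far has each bond come at the saddle point? A word on terms: by bond order is meant the Wiberg bond order in the IAO basis, by charge the IAO charge. According to the calculation, N8-C4 stands at 83% of its change in bond order at the transition state, while C1-N7 stands at 36% of its change in bond order and N8-C1 stands at 37% of its change in bond order. As for the sequence, along the path N8-C4 changes before C1-N7, and along the path N8-C1 lags behind N8-C4. On the course of the path, the path runs in one stage. Over the whole set, the three forming and breaking bonds have made 52% of their change in bond order on average at the transition state.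

The charges tell where the electrons sit at that point. The calculation gives a charge of -0.16 e on N7 at the reactant end of the path and a charge of -0.20 e on N8. At the saddle point it gives a charge of -0.45 e on N7 at the transition state and a charge of -0.05 e on N8.

Then the energies. On the convention: what follows is electronic energy at B3LYP-D3(BJ)/def2-SVP in the gas phase wherever nothing else is named, with each barrier counted from the minimum at the reactant end of the path. The calculation gives a reaction energy of 74.9 kcal/mol in electronic energy between the minima at the two ends of the path at B3LYP-D3(BJ)/def2-SVP in the gas phase. For the climb it gives a barrier of 101.4 kcal/mol in electronic energy above the minimum at the reactant end of the path at B3LYP-D3(BJ)/def2-SVP in the gas phase.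

That leaves the four guesses, one at a time. On the height of the climb, the blind forecast of 68.0 kcal/mol for the barrier in electronic energy above the minimum at the reactant end of the path at B3LYP-D3(BJ)/def2-SVP in the gas phase came out 33.4 kcal/mol too low. On where the saddle point sits, the blind forecast that the transition state would be late does not hold: the saddle point is central. On the bond that closes the ring around N8, the blind forecast of 1.95 Å for N8-C4 at the transition state came out 0.43 Å too long. On the bond to the carbonyl carbon, the forecast of 2.05 Å for N8-C1 came out 0.48 Å too long. B3LYP-D3(BJ)/def2-SVP puts this step's barrier too high: on the same geometries ωB97M-V/def2-TZVP gives 92.3 kcal/mol. For steps much like this one ωB97M-V/def2-TZVP puts the reaction energy about 7 kcal/mol lower than B3LYP-D3(BJ)/def2-SVP does, which would make it about +68 kcal/mol for this step.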